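`Br[C:1]([CH:9]=[CH2:4])=[CH2:5].CC(C)(C)[C:3](c1ccccc1)=[S:8]`

The new bonds C4-C3 and C5-S8 form and C3-S8 drops to a single bond in `Br[C:1]([CH:9]=[CH2:4])=[CH2:5].CC(C)(C)[C:3](c1ccccc1)=[S:8]>>CC(C)(C)[C@@:3]1(c2ccccc2)[CH2:4][CH:9]=[C:1](Br)[CH2:5][S:8]1`: which molecules meet, and how are their atoms joined on the product side?

As drawn, from left to right, this step is a hetero-Diels-Alder reaction of a diene with a thiocarbonyl compound.

The left side holds two molecules. One of them, `[CH2:4]=[CH:9][C:1](=[CH2:5])Br`, is a bromine-bearing diene: a chain of four carbons, C5, C1, C9 and C4, with the double bonds C1-C5 and C4-C9 on either side of the single bond C9-C1. Bromine sits on C1, an inner carbon of the chain, and its neighbour C5 is a methylene end; C4 is the other methylene end, and C9 carries one hydrogen. The partner, `CC(C)(C)[C:3](=[S:8])c1ccccc1`, is the thiocarbonyl compound: C3 is double-bonded to S8 and bears a tert-butyl group and a phenyl ring.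

The right side holds one molecule, `CC(C)(C)[C@@:3]1(c2ccccc2)[CH2:4][CH:9]=[C:1](Br)[CH2:5][S:8]1`, a six-membered ring of C3, C4, C9, C1, C5 and S8. The new bond C4-C3 joins the methylene end remote from bromine to the thiocarbonyl carbon, and the new bond C5-S8 joins the methylene end beside the bromine-bearing carbon to sulfur. No atom leaves either molecule, and no bond is gone outright. C4-C9 and C1-C5 each drop to a single bond, and C9-C1 rises to a double bond, the one double bond of the ring, with bromine on its carbon C1. C3 is a stereocentre in the product, drawn in one configuration, its four different neighbours being S8, C4, the tert-butyl carbon and the phenyl ring.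

Reaction energies are differences between the separate, relaxed molecules of the two sides; the two levels differ in how the energy is computed, not in the structures: the geometries are those of B3LYP-D3(BJ)/def2-SVP; the energies are electronic, in the gas phase. The reaction energy of this step is -33.0 kcal/mol at B3LYP-D3(BJ)/def2-SVP, -26.9 kcal/mol at B3LYP-D3(BJ)/def2-TZVP: a shift of +6.1 kcal/mol. For this class (160 counted steps), the shift has its median at +5.4 kcal/mol; +4.4 kcal/mol to +6.3 kcal/mol holds eight of ten; not among those counted, this step lies inside that span. With a further step of this class in hand, the reaction energy at B3LYP-D3(BJ)/def2-TZVP is estimated as the one at B3LYP-D3(BJ)/def2-SVP plus 5.4 kcal/mol, give or take 1.0 kcal/mol (how far that span reaches from its median); the margin tells how well the one level can stand in for the other in this class, not how accurate either is. For this step the rule yields -33.0 kcal/mol plus 5.4 kcal/mol, that is -27.6 kcal/mol, where B3LYP-D3(BJ)/def2-TZVP gives -26.9 kcal/mol, 0.7 kcal/mol away, inside the margin; the rule aside, 6.1 kcal/mol separates the value at B3LYP-D3(BJ)/def2-SVP from the value at B3LYP-D3(BJ)/def2-TZVP. On the same geometries the more reliable ωB97M-V/def2-TZVP gives this step a reaction energy of -35.9 kcal/mol.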